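Look at this step with me: `C[C@H]1C[N:1](CCc2ccc(cc21)C(F)(F)F)CCC[CH2:8][Br:7]>>c12c(ccc(C(F)(F)F)c2)CC[N+:1]2(C[C@@H]1C)CCC[CH2:8]2.[Br-:7]`. Read left to right, the step is a cyclisation in which an amine displaces bromide from its own chain.

The forecaster thought of charge on seeing these structures. A neutral reactant would have to separate charge here, and the forecaster judged that to be the main cost. What would that cost do to the saddle point? The forecaster reasoned that it would make the transition state late and strongly polar, with much of the negative charge on bromine.

What should help the reaction along? Bromide should leave well. C8 should be open to attack as a primary carbon, and the tertiary nitrogen should be a fairly strong nucleophile. The attraction within the developing ion pair should also offset some of the charge cost.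

And what pulls the other way? The forecaster argued that a five-membered closure cannot reach a straight line of attack. The bent approach would add some cost, and folding the chain might add a little more. The forecaster thought the trifluoromethyl group would reduce nucleophilicity only slightly, and it thought the ring methyl group would matter little. From this balance the forecaster inferred one figure for the barrier. The late transition state should show a strongly stretched carbon-bromine bond. The forming N1-C8 bond should stay above its final length, and the ring should keep it slightly long.

So what do you find once the numbers arrive? The neural network potential OrbMol v2 produced both geometries and energies. Gas-phase electronic energy is meant, measured from the path's first minimum, if nothing else is said.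

How high is the climb, then? The calculation arrives at a barrier of 28.6 kcal/mol. The blind forecast of 24.0 kcal/mol for the barrier proved 4.6 kcal/mol too low. And the balance between the two sides? Here you have a reaction energy that comes to 2.7 kcal/mol from one end of the path to the other, where the products lie together as an ion pair. The path began from a single starting conformer.

Now to the bonds themselves. Bond orders are of Wiberg's kind, taken from GFN2-xTB.

What of the bond that breaks, C8-Br7? The calculation shows C8-Br7 of length 1.95 Å at the path's start. Next come a C8-Br7 bond order of 0.51 at the transition state and C8-Br7 measuring 2.57 Å at the saddle. The forecast of 2.55 Å for C8-Br7 came out 0.02 Å too short.

And the new bond, N1-C8? Here you read N1-C8 measuring 1.54 Å at the end of the path. Beside that length stand an N1-C8 bond order of 0.37 in the transition structure and N1-C8 measuring 2.00 Å in the transition structure. The guess of 2.08 Å for N1-C8 was 0.08 Å too long. The potential mimics ωB97M-V with def2-TZVPD. The reaction energy is uphill only because nothing solvates the ions in the gas phase: in a polar solvent such a ring closure runs downhill, to the ammonium salt.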